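`C[c:4]1[nH][n:2][c:3](O)[cH:1]1`

Both reactants are five-membered rings with two adjacent nitrogen atoms, one of which bears a hydrogen, and with a hydroxyl group on C3. In `C[c:4]1[nH][n:2][c:3](O)[cH:1]1` a methyl group stands on C4, the ring carbon next to the nitrogen that bears hydrogen; in `O[c:3]1[n:2][nH][cH:4][cH:1]1` the same carbon carries a hydrogen. Nothing else is changed. The varied group sits directly on a reacting atom: in each member the bond between C4 and N2 forms across the ring, and the reacting atoms C4 and N2 of the transition state make up a ring of three atoms with the bridging nitrogen. The products, `C[C@:4]12[CH:1]=[C:3](O)[N:2]1N2` and `O[C:3]1=[CH:1][C@@H:4]2N[N:2]12`, are fused bicycles of a three-membered and a four-membered ring, with C4 as a bridgehead carbon bonded to four neighbours.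

From the structures the forecaster expected a price for the methyl group at this bridgehead. The forecaster reasoned that a bridgehead with four non-hydrogen neighbours would press the methyl group against the atoms around it, and that this pressure would be felt already at the transition state. It reasoned further that the lone pair of N2 should reach for a carbon short of electrons, so that donation from the methyl group into C4 would not help the new bond. The forecaster judged both effects to be weak and expected them to point the same way.

For the energies, the level is ωB97M-V/def2-TZVP//B3LYP-D3(BJ)/def2-SVP in the gas phase and the energies are given in electronic energy, unless something else is named; a barrier is counted from the minimum at the reactant end of the path. At this level of theory the barrier of the methyl member lies 6.2 kcal/mol below that of the hydrogen member. On the order of the two members, the forecast that the hydrogen member would have the lower barrier does not hold: the barrier for the methyl member, 94.9 kcal/mol, is lower than that for the hydrogen member, 101.1 kcal/mol. On the size of the difference, the forecast of 2.0 kcal/mol for the gap by which the hydrogen member would lie below the other came out 8.2 kcal/mol too large.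

The next question is what the two transition states look like at the bond that closes the three-membered ring. According to the calculation, N2-C4 at the transition state of the hydrogen member, 1.89 Å, and C4-N2 at the transition state of the methyl member, 1.88 Å, are about the same, and the transition state is early in both members. For the charges on the two ends of that bond, the bond orders are of Wiberg's kind, in the IAO basis and the charges are IAO charges, at B3LYP-D3(BJ)/def2-SVP. At the nitrogen end the calculation gives that the charge on N2 at the transition state of the hydrogen member, -0.39 e, and that at the transition state of the methyl member, -0.41 e, are about the same. At the carbon that bears the varied group the calculation gives that the charge on C4 at the transition state of the hydrogen member, 0.21 e, is more negative than that at the transition state of the methyl member, 0.35 e. What comes with the lower barrier at this carbon?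

In this pair the lower barrier in electronic energy above the minimum at the reactant end of the path at ωB97M-V/def2-TZVP//B3LYP-D3(BJ)/def2-SVP in the gas phase goes with the more positive charge on C4 at the transition state.

Now the ends of the two paths. At this level the reaction energy between the minima at the two ends of the path at ωB97M-V/def2-TZVP for the hydrogen member, 79.5 kcal/mol, is higher than that for the methyl member, 76.9 kcal/mol. Does the reaction energy go along with the barrier here?

In this pair the lower barrier at ωB97M-V/def2-TZVP goes with the lower reaction energy between the minima at the two ends of the path.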